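Take the drawing as it stands, `C[BH-:3](C)[N+:4](c1cccc(F)c1)=[CH2:1]>>C[B:3](C)[N:4](c1cccc(F)c1)[CH3:1]`, and ask what sits on the reacting atoms. The step drawn here, read from left to right, is a hydride shift from boron to carbon in the Lewis adduct of a borane and an imine. The step starts from the Lewis adduct of the borane and the imine, and the B-N bond stays; the saddle point and the path are computed here for that adduct alone, in the gas phase. What do you see at boron? B3 carries two methyl groups and H3, with N4 as its fourth partner, and the drawing gives it a formal negative charge. And at nitrogen? N4 bears the formal positive charge, and its partners are B3, a phenyl ring with a fluorine meta to N4, and C1, joined by a double bond. C1 is a methylene end with two hydrogens of its own. Which bonds change? The B3-H3 bond breaks, H3 passes to C1, and the H3-C1 bond forms. C1-N4 drops to a single bond. What stands on the right? You have a neutral molecule, an aminoborane, with no formal charges: B3 has three bonds, and C1, with the former H3 on it, is a methyl group on N4. Barriers are told in electronic energy, at B3LYP-D3(BJ)/def2-SVP; every barrier is taken from the reactant at its lowest located minimum; the structures are the gas-phase ones throughout, and a solvent model is laid on them in single-point calculations. This step's barrier stands at 24.5 kcal/mol in the gas phase and at 26.5 kcal/mol in a conductor-like polarizable continuum model of acetonitrile, a shift of +2.0 kcal/mol with the change of medium. Among the steps counted for the class, 108 in all, the median of the shifts is +2.7 kcal/mol, and +1.9 kcal/mol to +3.3 kcal/mol is the span of eight in ten; this step belongs to those counted and lies within that span. Turning to a further step of this class, its barrier in the gas phase plus 2.7 kcal/mol stands for the one in the conductor-like model of acetonitrile, in most cases within 0.8 kcal/mol, the span's greatest distance from the median; the margin speaks of the shift alone and leaves open whether the continuum model is right. For the step at hand, 24.5 kcal/mol plus 2.7 kcal/mol gives 27.2 kcal/mol; computed in the conductor-like model of acetonitrile, the barrier is 26.5 kcal/mol; the gap, 0.7 kcal/mol, lies inside the margin; the barrier in the gas phase, left as it is, lies 2.0 kcal/mol from the value computed in the conductor-like model of acetonitrile.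

How often such an estimate holds was counted on some computed cases of the class; for further cases it may hold less often.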